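`CS(=O)(=O)[N:9]=[N+:4]=[N-:7].COC(=O)[C:1]#[C:2]C(F)(F)F`

Two bonds have to be made, N9-C2 and N7-C1, and none has to be broken outright, in this step: `CS(=O)(=O)[N:9]=[N+:4]=[N-:7].COC(=O)[C:1]#[C:2]C(F)(F)F>>COC(=O)[c:1]1[n:7][n:4][n:9](S(C)(=O)=O)[c:2]1C(F)(F)F`. Take the drawing slowly, and trust nothing that it does not show. The azide `CS(=O)(=O)[N:9]=[N+:4]=[N-:7]` is a chain of three nitrogens: N9 carries the methylsulfonyl group, N4 stands in the middle with the formal plus charge, and N7 is the terminal atom with the formal minus charge. The alkyne `COC(=O)[C:1]#[C:2]C(F)(F)F` has two different ends: C1 bears the ester group and C2 bears the trifluoromethyl group. So the drawing joins N9 to the carbon bearing the trifluoromethyl group and N7 to the carbon bearing the ester group. The product `COC(=O)[c:1]1[n:7][n:4][n:9](S(C)(=O)=O)[c:2]1C(F)(F)F` holds a five-membered ring of three nitrogens and two carbons. The methylsulfonyl group stands on N9 there, C1 keeps the ester group and C2 the trifluoromethyl group.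

As drawn, from left to right, this step is a 1,3-dipolar cycloaddition of an azide to an alkyne.

Before any number, the terms of the account need stating. Energies are given in electronic energy at B3LYP-D3(BJ)/def2-SVP in the gas phase and a barrier is counted from the complex of the two partners, unless something else is named. The bond orders are of Wiberg's kind, in the IAO basis.

A sceptic starts with plain distances. How far apart do N9 and C2 stand, and N7 and C1, a short way into the stretch in which they change? In the calculation, once 4% of the stretch of the path in which the bonds change lies behind, the electronic energy at B3LYP-D3(BJ)/def2-SVP in the gas phase has come to 14.7 kcal/mol above the complex of the two partners; N9-C2 measures 2.36 Å (bond order 0.09), N7-C1 measures 2.63 Å (0.05).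

Where does the transition state lie? 39% of the stretch of the path in which the bonds change lies before the transition state. And how high does it stand? The computed climb comes out as a barrier of 21.1 kcal/mol above the complex of the two partners, in electronic energy at B3LYP-D3(BJ)/def2-SVP in the gas phase. Beside it stands a barrier of 23.8 kcal/mol above the complex of the two partners, in electronic energy at ωB97M-V/def2-TZVP//B3LYP-D3(BJ)/def2-SVP in the gas phase.

How far have N9-C2 and N7-C1 got at that saddle point, in bond order? At the transition state the two forming bonds stand, on average, at 24% of their change in bond order; under 40% counts as early and over 60% as late, so it is early; the per cent of the stretch measures something else, the place on the way. Which of the two has come further there? At the transition state, N9-C2 and N7-C1 are about equally far along.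

One place on a path can mislead, though. Do the two bonds keep pace over the whole stretch, or does one run ahead of the other? Along the path N9-C2 and N7-C1 change together. Along the path the bonds change in one stage. Where exactly does each pass the middle of its change? N9-C2 is half changed at 61% of the stretch of the path in which the bonds change, and N7-C1 is half changed at 62% of that stretch.

What do N9-C2 and N7-C1 measure further on, with the stretch nearly spent? In the computed path, once 98% of the stretch of the path in which the bonds change lies behind, the electronic energy at B3LYP-D3(BJ)/def2-SVP in the gas phase has come to 30.8 kcal/mol below the complex of the two partners; N9-C2 measures 1.48 Å (bond order 1.12), N7-C1 measures 1.43 Å (1.23).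

From the point at 98% of that stretch the energy has 24.8 kcal/mol yet to fall to the minimum at the product end of the path. The calculation gives a reaction energy of -55.6 kcal/mol between the minima at the two ends of the path, in electronic energy at B3LYP-D3(BJ)/def2-SVP in the gas phase.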